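How high is the barrier of the step `C[O:9][C:4]CC(F)F.C[SiH:6](C)C>>C[O:9][C@H:4](CC(F)F)[Si:6](C)(C)C`, and what does that figure depend on?

On the left, C4 bears a methoxy group through O9 and a 2,2-difluoroethyl group. Si6 bears three methyl groups and H6. The bonds C4-Si6 and C4-H6 form, and Si6-H6 breaks. As drawn, from left to right, this step is an insertion of a singlet carbene into the Si-H bond of a hydrosilane.

From the structures one would expect the lone pair on O9 to feed the empty orbital on C4. The forecaster reasoned that this donation would raise the barrier above that of an unstabilised carbene. It expected the hydridic Si6-H6 bond and the fluorinated chain to hold the barrier down all the same. The forecaster argued that two strong bonds would form at the cost of one weaker bond. It reasoned that the divalent carbon would become a normal tetravalent centre. It thought that the methoxy group would reduce the energy released relative to a bare carbene.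

For the numbers, what follows is electronic energy at ωB97M-V/def2-TZVP on geometries from B3LYP-D3(BJ)/def2-SVP in the gas phase wherever nothing else is named, with each barrier counted from the separated molecules. The calculation arrives at a barrier in electronic energy above the separated molecules at ωB97M-V/def2-TZVP//B3LYP-D3(BJ)/def2-SVP in the gas phase that comes to 3.6 kcal/mol. The blind forecast of 4.0 kcal/mol for the barrier in electronic energy above the separated molecules at ωB97M-V/def2-TZVP//B3LYP-D3(BJ)/def2-SVP in the gas phase lies 0.4 kcal/mol over the calculated value and counts as a hit.

The same saddle point can be quoted in other kinds of energy. Zero-point energy comes in first, with a barrier in electronic energy with zero-point energy above the separated molecules at ωB97M-V/def2-TZVP//B3LYP-D3(BJ)/def2-SVP in the gas phase that comes to 5.0 kcal/mol. Enthalpy is next, at a barrier in enthalpy above the separated molecules at ωB97M-V/def2-TZVP//B3LYP-D3(BJ)/def2-SVP in the gas phase that comes to 4.5 kcal/mol. The free energy of activation is the difference in Gibbs energy between the saddle point and its starting point, the quantity that goes into a rate expression. The harmonic treatment has a barrier in free energy (harmonic, 1 atm) above the separated molecules at ωB97M-V/def2-TZVP//B3LYP-D3(BJ)/def2-SVP in the gas phase that comes to 17.2 kcal/mol. The treatment of low modes after Grimme brings a barrier in free energy (low modes after Grimme, 1 atm) above the separated molecules at ωB97M-V/def2-TZVP//B3LYP-D3(BJ)/def2-SVP in the gas phase that comes to 18.0 kcal/mol. The standard state is the last choice among the kinds of energy. In the harmonic form it gives a barrier in free energy (harmonic, 1 M) above the separated molecules at ωB97M-V/def2-TZVP//B3LYP-D3(BJ)/def2-SVP in the gas phase that comes to 15.3 kcal/mol. With the Grimme low modes the count stands at a barrier in free energy (low modes after Grimme, 1 M) above the separated molecules at ωB97M-V/def2-TZVP//B3LYP-D3(BJ)/def2-SVP in the gas phase that comes to 16.1 kcal/mol.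

From where is the barrier counted? So far the zero has been the separated molecules. There is also a second zero. Taken from there, the calculation reports a barrier in electronic energy above the complex of the two partners at ωB97M-V/def2-TZVP//B3LYP-D3(BJ)/def2-SVP in the gas phase that comes to 7.4 kcal/mol. In the harmonic treatment the complex gives a barrier in free energy (harmonic, 1 atm) above the complex of the two partners at ωB97M-V/def2-TZVP//B3LYP-D3(BJ)/def2-SVP in the gas phase that comes to 11.4 kcal/mol. With the Grimme low modes the complex gives a barrier in free energy (low modes after Grimme, 1 atm) above the complex of the two partners at ωB97M-V/def2-TZVP//B3LYP-D3(BJ)/def2-SVP in the gas phase that comes to 9.9 kcal/mol.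

Where does the step lead? The path ends at a -63.2 kcal/mol reaction energy in electronic energy between the minima at the two ends of the path at ωB97M-V/def2-TZVP//B3LYP-D3(BJ)/def2-SVP in the gas phase. The smaller basis gives a -65.0 kcal/mol reaction energy in electronic energy between the minima at the two ends of the path at B3LYP-D3(BJ)/def2-SVP in the gas phase. The step shows a -66.9 kcal/mol reaction energy in electronic energy between the separate, relaxed molecules of the two sides at ωB97M-V/def2-TZVP//B3LYP-D3(BJ)/def2-SVP in the gas phase. The blind forecast of -62.0 kcal/mol for the reaction energy in electronic energy between the separate, relaxed molecules of the two sides at ωB97M-V/def2-TZVP//B3LYP-D3(BJ)/def2-SVP in the gas phase lies 4.9 kcal/mol over the calculated value.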